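Which groups sit on the reacting atoms of `CC(C)(c1cccc(F)c1)[CH:2]=[O+:6][BH3-:3]>>CC(C)(c1cccc(F)c1)[CH2:2][O:6][BH2:3]`? C2 carries one hydrogen, a double bond to O6 and a quaternary carbon. That quaternary carbon bears two methyl groups and a fluorinated aryl ring. O6 has a positive formal charge and is bound to B3, which has a negative formal charge and holds three hydrogens, one of them H3.

The step drawn here, read from left to right, is a hydride shift from boron to carbon in the Lewis adduct of a borane and a carbonyl compound.

What has to change on the way across? H3-C2 forms, B3-H3 breaks, and C2-O6 drops to a single bond. The formal charges on O6 and B3 are absent from the product.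

How high should the barrier be, and how far down should the step run? The forecaster reasoned that boron bound to the positive oxygen should be an excellent hydride donor. It expected the quaternary carbon on C2 to raise the barrier and the fluorine on the ring to lower it. The forecaster judged that the partial loss of the boron-hydrogen bond should set the height of the climb. The forecaster argued that a weak carbon-oxygen pi bond and a boron-hydrogen bond would give way to a strong carbon-hydrogen bond and a full boron-oxygen single bond. It expected the neutralized charges to favour the product as well.

Now the height itself. Barriers are counted from the reactant at its lowest located minimum; unless something else is named they are given in electronic energy, in the gas phase, at ωB97M-V/def2-TZVP//B3LYP-D3(BJ)/def2-SVP. In the calculation the step faces a 13.5 kcal/mol barrier in electronic energy above the reactant at its lowest located minimum at ωB97M-V/def2-TZVP//B3LYP-D3(BJ)/def2-SVP in the gas phase. The blind forecast of 12.0 kcal/mol for the barrier in electronic energy above the reactant at its lowest located minimum at ωB97M-V/def2-TZVP//B3LYP-D3(BJ)/def2-SVP in the gas phase came out 1.5 kcal/mol too low, which counts as a hit.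

What becomes of that number as the kind of energy changes? Zero-point energy comes in with a 12.7 kcal/mol barrier in electronic energy with zero-point energy above the reactant at its lowest located minimum at ωB97M-V/def2-TZVP//B3LYP-D3(BJ)/def2-SVP in the gas phase. Enthalpy brings a 12.3 kcal/mol barrier in enthalpy above the reactant at its lowest located minimum at ωB97M-V/def2-TZVP//B3LYP-D3(BJ)/def2-SVP in the gas phase.

The free energy of activation is the free-energy difference between the transition state and the reactant, the quantity that enters the rate constant of a step. The harmonic treatment yields a 13.3 kcal/mol barrier in free energy (harmonic, 1 atm) above the reactant at its lowest located minimum at ωB97M-V/def2-TZVP//B3LYP-D3(BJ)/def2-SVP in the gas phase. The other standard state yields a 13.3 kcal/mol barrier in free energy (harmonic, 1 M) above the reactant at its lowest located minimum at ωB97M-V/def2-TZVP//B3LYP-D3(BJ)/def2-SVP in the gas phase. The treatment of low modes brings a 13.1 kcal/mol barrier in free energy (low modes after Grimme, 1 atm) above the reactant at its lowest located minimum at ωB97M-V/def2-TZVP//B3LYP-D3(BJ)/def2-SVP in the gas phase. Its counterpart at the other standard state is a 13.1 kcal/mol barrier in free energy (low modes after Grimme, 1 M) above the reactant at its lowest located minimum at ωB97M-V/def2-TZVP//B3LYP-D3(BJ)/def2-SVP in the gas phase.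

Where does the step lead? The path ends in a reaction energy in electronic energy between the minima at the two ends of the path at ωB97M-V/def2-TZVP//B3LYP-D3(BJ)/def2-SVP in the gas phase that comes to -36.9 kcal/mol. The geometry's own functional gives a reaction energy in electronic energy between the minima at the two ends of the path at B3LYP-D3(BJ)/def2-SVP in the gas phase that comes to -36.2 kcal/mol. The two sides show a reaction energy in electronic energy between the separate, relaxed molecules of the two sides at ωB97M-V/def2-TZVP//B3LYP-D3(BJ)/def2-SVP in the gas phase that comes to -38.3 kcal/mol. The blind forecast of -42.0 kcal/mol for the reaction energy in electronic energy between the separate, relaxed molecules of the two sides at ωB97M-V/def2-TZVP//B3LYP-D3(BJ)/def2-SVP in the gas phase came out 3.7 kcal/mol too low.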